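`Fc1ccccc1[C:9]#[N+:5][S-:7].COC[C:1]#[CH:2]>>COC[c:1]1[s:7][n:5][c:9](-c2ccccc2F)[cH:2]1`

`Fc1ccccc1[C:9]#[N+:5][S-:7].CO[C:1]#[CH:2]>>CO[c:1]1[s:7][n:5][c:9](-c2ccccc2F)[cH:2]1`

One class holds both reactions shown: taken from left to right as drawn, either one is a 1,3-dipolar cycloaddition of a nitrile sulfide to an alkyne.

Both the methoxymethyl member and the methoxy member start from one and the same nitrile sulfide, `Fc1ccccc1[C:9]#[N+:5][S-:7]`, in which C9 carries a phenyl ring with fluorine ortho to the point of attachment, C9 is triply bonded to a positively charged N5, and N5 is bonded to a negatively charged S7. The partner on the left-hand side is a terminal alkyne in each case, `COC[C:1]#[CH:2]` in the methoxymethyl member and `CO[C:1]#[CH:2]` in the methoxy member, with hydrogen on C2 and the varied group on C1. The right-hand side of each is a single uncharged molecule built on a five-membered ring holding one sulfur, one nitrogen and three carbon atoms: `COC[c:1]1[s:7][n:5][c:9](-c2ccccc2F)[cH:2]1` and `CO[c:1]1[s:7][n:5][c:9](-c2ccccc2F)[cH:2]1`. Around that ring the atoms run S7, N5, C9, C2, C1 and back to S7. Two bonds are new on the right-hand side: C9-C2 forms, joining the nitrile sulfide carbon to the alkyne carbon that bears hydrogen, and S7-C1 forms, joining the sulfur to the alkyne carbon that bears the group. The triple bonds C9-N5 and C2-C1 are gone as triple bonds, and both atom pairs stand as ring bonds on the right-hand side. The formal charges on N5 and S7 are gone as well. The one group that is changed stands on C1, an atom whose bonds change, on both sides of each reaction: an alkyne carbon on the left, a ring carbon on the right. The methoxymethyl member has a methylene carbon on C1 and oxygen on that carbon, two bonds from C1; the methoxy member has oxygen on C1 itself.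

Gas phase and electronic energy are common to the four reaction energies; both reaction energies are defined alike: the difference between the separate, relaxed molecules of the two sides, with the left-hand side subtracted; two reaction energies within 1.0 kcal/mol of each other are too close to call; otherwise the more negative one is named as the lower; reactants and products keep the structures optimised at B3LYP-D3(BJ)/def2-SVP, at whichever level their energy is computed.

The methoxymethyl member's reaction energy at M06-2X/def2-TZVP amounts to -82.3 kcal/mol, the methoxy member's to -86.7 kcal/mol; the methoxy member's reaction energy is the lower of the two, by 4.4 kcal/mol.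

The methoxymethyl member has a reaction energy of -88.9 kcal/mol at ωB97M-V/def2-TZVP, the methoxy member one of -93.8 kcal/mol, so that the methoxy member lies 4.9 kcal/mol lower.

The difference, the methoxy member's reaction energy less the methoxymethyl member's, is what a formal exchange would cost or give: the methoxy member's reaction forwards together with the methoxymethyl member's backwards.

The shifts from M06-2X/def2-TZVP to ωB97M-V/def2-TZVP are -6.6 kcal/mol (the methoxymethyl member) and -7.1 kcal/mol (the methoxy member); the difference was -4.4 kcal/mol and becomes -4.9 kcal/mol: a change of 0.5 kcal/mol.

For this class the count runs over 363 pairs, which draw on 281 reactions: the median sizes are 7.0 kcal/mol for the shift of a reaction energy and 0.2 kcal/mol for the change of a difference; in eight pairs out of ten the change stays at 0.6 kcal/mol or less; a lower member is named at M06-2X/def2-TZVP in 195 pairs; at ωB97M-V/def2-TZVP that member stays lower in 185, gives way in none, and the call is too close in 10; this pair was itself counted.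

If the pair is a new one of this class, take the difference as it stands at M06-2X/def2-TZVP and use that value at ωB97M-V/def2-TZVP: eight pairs out of ten stay within 0.6 kcal/mol; in 185 of the 195 ranked pairs the lower member stays the same; single reaction energies are shifted at least twice as much, 7.0 kcal/mol against 0.2 kcal/mol in the median; whether either level is right in itself, these counts do not say.

For this pair the rule is off by 0.5 kcal/mol, a miss within the 0.6 kcal/mol that covers eight pairs in ten; the ranking is the same both times: the methoxy member lies lower at M06-2X/def2-TZVP and at ωB97M-V/def2-TZVP.

How often such an estimate holds was counted on some computed cases of the class; for further cases it may hold less often.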